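Question: how high is the barrier when `[CH:9]#[N+:5][CH2-:3]` adds to `C/[CH:2]=[CH:4]/C=O` to give `C[C@@H]1C=NC[C@H]1C=O`, and what does that number depend on?

Start with the drawn structures. In the first molecule N5 carries the formal positive charge and lies between C9, which bears one hydrogen, and the methylene end C3, which bears the formal negative charge. In the second molecule C2 carries a methyl group and C4 carries the formyl group. C9-C2 forms and C3-C4 forms, so a five-membered ring closes, and C2-C4 drops to a single bond while C9-N5 drops to a double bond. In the transition state the formyl group is s-trans to the reacting C2-C4 double bond.

The forecaster reasoned that the charged three-atom partner is an unstable species and that the formyl group should speed the addition. It also reasoned that the negatively charged end would rather attack the methyl-bearing carbon, so the barrier should sit somewhat above the best case; that premise is probably mistaken, as the more nucleophilic end of such a nitrile ylide is usually the nitrile carbon, here C9. For the reaction energy the forecaster argued that trading pi bonds for two new sigma bonds should release a great deal of energy.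

Now the convention: barriers are counted from the separated molecules; unless something else is named they are given in electronic energy, in the gas phase, at ωB97M-V/def2-TZVP//B3LYP-D3(BJ)/def2-SVP. At the saddle point the calculation finds a barrier in electronic energy above the separated molecules at ωB97M-V/def2-TZVP//B3LYP-D3(BJ)/def2-SVP in the gas phase that comes to 3.4 kcal/mol. On that height, the blind forecast of 9.0 kcal/mol for the barrier in electronic energy above the separated molecules at ωB97M-V/def2-TZVP//B3LYP-D3(BJ)/def2-SVP in the gas phase was 5.6 kcal/mol too high. The ring closure itself comes with a -71.5 kcal/mol reaction energy in electronic energy between the separate, relaxed molecules of the two sides at ωB97M-V/def2-TZVP//B3LYP-D3(BJ)/def2-SVP in the gas phase. The blind forecast of -56.0 kcal/mol for the reaction energy in electronic energy between the separate, relaxed molecules of the two sides at ωB97M-V/def2-TZVP//B3LYP-D3(BJ)/def2-SVP in the gas phase was 15.5 kcal/mol too high.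

Next, the kind of energy. Vibrations enter with a barrier in electronic energy with zero-point energy above the separated molecules at ωB97M-V/def2-TZVP//B3LYP-D3(BJ)/def2-SVP in the gas phase that comes to 5.0 kcal/mol. Thermal terms then lead to a barrier in enthalpy above the separated molecules at ωB97M-V/def2-TZVP//B3LYP-D3(BJ)/def2-SVP in the gas phase that comes to 4.3 kcal/mol. The free energy of activation is the free energy of the transition state minus that of the chosen starting point, with enthalpy and entropy both counted at a stated temperature and standard state. For this step it appears as a barrier in free energy (harmonic, 1 atm) above the separated molecules at ωB97M-V/def2-TZVP//B3LYP-D3(BJ)/def2-SVP in the gas phase that comes to 16.5 kcal/mol. With the other treatment of the soft vibrations the computed value is a barrier in free energy (low modes after Grimme, 1 atm) above the separated molecules at ωB97M-V/def2-TZVP//B3LYP-D3(BJ)/def2-SVP in the gas phase that comes to 16.8 kcal/mol. Changing the standard state as well yields a barrier in free energy (low modes after Grimme, 1 M) above the separated molecules at ωB97M-V/def2-TZVP//B3LYP-D3(BJ)/def2-SVP in the gas phase that comes to 14.9 kcal/mol.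

Finally, the starting point of the count. The two partners form a complex ahead of the saddle point, and from it one obtains a barrier in electronic energy above the complex of the two partners at ωB97M-V/def2-TZVP//B3LYP-D3(BJ)/def2-SVP in the gas phase that comes to 8.4 kcal/mol. The same zero in free energy gives a barrier in free energy (low modes after Grimme, 1 atm) above the complex of the two partners at ωB97M-V/def2-TZVP//B3LYP-D3(BJ)/def2-SVP in the gas phase that comes to 10.4 kcal/mol.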